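`COC(=O)[C:4]#[N+:7][N-:9]C.C[CH:1]=[O:8]`

The bonds to make are C4-O8 and N9-C1, in `COC(=O)[C:4]#[N+:7][N-:9]C.C[CH:1]=[O:8]>>COC(=O)[C:4]1=[N:7][N:9](C)[C@H:1](C)[O:8]1`. As drawn, from left to right, this step is a 1,3-dipolar cycloaddition of a nitrile imine to a carbonyl group. One molecule, `C[N-:9][N+:7]#[C:4]C(=O)OC`, is an open chain: a methyl ester group on C4, a triple bond from C4 to N7, then N9 with a methyl group. Formal charges sit on this chain, plus on N7 and minus on N9. The other molecule, `C[CH:1]=[O:8]`, is acetaldehyde, whose carbonyl carbon C1 bears a hydrogen and a methyl group and is doubly bonded to O8. The carbonyl oxygen O8 joins C4 in the new bond C4-O8, and the carbonyl carbon C1 joins N9 in the new bond N9-C1. C4-N7 is drawn triple on the left and double on the right. O8-C1 drops to a single bond. The product, `COC(=O)[C:4]1=[N:7][N:9](C)[C@H:1](C)[O:8]1`, is a five-membered ring of C4, N7, N9, C1 and O8, and it carries no formal charges. C1 is a stereocentre in this drawing, with hydrogen, methyl, O8 and N9 as its four substituents. Every structure stays as optimised in the gas phase; a solvent model changes the energy alone; as its zero a barrier has the separated molecules; the level is B3LYP-D3(BJ)/def2-SVP throughout, and the kind of energy is electronic. This step's barrier stands at 4.3 kcal/mol in the gas phase and at 6.6 kcal/mol in a conductor-like polarizable continuum model of acetonitrile; that makes a shift of +2.3 kcal/mol. With 54 steps of this class counted, the median shift of the barrier is +2.9 kcal/mol; eight of ten lie between +1.8 kcal/mol and +4.0 kcal/mol; this step, itself counted, lies within that span. As for a further step of this class, the estimate of the barrier in the conductor-like model of acetonitrile is the value in the gas phase plus 2.9 kcal/mol; the margin on that is 1.1 kcal/mol, the span's greatest distance from the median; the margin takes up the spread of the shift: how near a continuum model comes to a real solvent is another matter. This step's barrier by the rule is 4.3 kcal/mol plus 2.9 kcal/mol, which is 7.2 kcal/mol; the barrier computed in the conductor-like model of acetonitrile is 6.6 kcal/mol, a distance of 0.6 kcal/mol, inside the margin; without the 2.9 kcal/mol of the rule the gap is 2.3 kcal/mol.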